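`C1CC1[N+:4](=[CH2:8])[O-:7].CC(C)OC[C:5]#[CH:2]`

The ring in which the bonds change has five atoms, C8, N4 and O7 from one partner and C5 and C2 from the other, as drawn in `C1CC1[N+:4](=[CH2:8])[O-:7].CC(C)OC[C:5]#[CH:2]>>CC(C)OC[C:5]1=[CH:2][O:7][N:4](C2CC2)[CH2:8]1`. The partner `[CH2:8]=[N+:4]([O-:7])C1CC1` brings the chain C8, N4 and O7, with a cyclopropyl group on N4. The alkyne `[CH:2]#[C:5]COC(C)C` brings C5 and C2. Two bonds form, C8-C5 and O7-C2, while C8-N4 drops to a single bond and C5-C2 drops from a triple to a double bond. C2 carries a hydrogen and nothing else, while C5 carries a side chain, and this side chain is the one change in the pair. In the isopropoxy member, one methylene group links C5 to an ether oxygen that bears the isopropyl group. In the acetoxymethyl member, `[CH:2]#[C:5]CCOC(C)=O`, two methylene groups link C5 to the oxygen of an ester group. The changed group therefore stands on an atom that gains a bond, and the partner `C=[N+]([O-])C1CC1` is common to both reactions.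

What does this change do to the barrier? Unless something else is named, an energy here is an electronic energy at ωB97M-V/def2-TZVP on geometries from B3LYP-D3(BJ)/def2-SVP in the gas phase and a barrier is counted from the separated molecules. In the calculation, going from the acetoxymethyl member to the isopropoxy member lowers the barrier in electronic energy above the separated molecules at ωB97M-V/def2-TZVP//B3LYP-D3(BJ)/def2-SVP in the gas phase by 2.2 kcal/mol, from 13.9 kcal/mol to 11.7 kcal/mol.

Each member's transition state is the next thing to look at. For that comparison, the bond orders are of Wiberg's kind, in the IAO basis and the charges are IAO charges, at B3LYP-D3(BJ)/def2-SVP. The side chain stands on C5, and C8-C5 is the bond that ends on this atom. How far has C8-C5 come in each member? How far has O7-C2 come, at the other end of the alkyne? What charges do C8, O7, C5 and C2 carry at that point? The optimised structures answer all three questions at once: the two members are about the same in the share of its change in bond order that C8-C5 has made, the share of its change in bond order that O7-C2 has made, the charge on C8, the charge on O7, the charge on C5 and the charge on C2, all at the transition state. As for the position of the saddle point along the path, the transition state is early in both members.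

Each step ends in a ring of five atoms, `CC(C)OCC1=CON(C2CC2)C1` for the isopropoxy member and `CC(=O)OCCC1=CON(C2CC2)C1` for the acetoxymethyl member. For these two ends, the reaction energy in electronic energy between the separate, relaxed molecules of the two sides at ωB97M-V/def2-TZVP//B3LYP-D3(BJ)/def2-SVP in the gas phase for the acetoxymethyl member, -50.4 kcal/mol, is higher than that for the isopropoxy member, -52.0 kcal/mol.

The barriers can also be read from the geometry calculations themselves, and there the barrier in electronic energy above the separated molecules at B3LYP-D3(BJ)/def2-SVP in the gas phase for the acetoxymethyl member, 8.9 kcal/mol, is higher than that for the isopropoxy member, 6.4 kcal/mol.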